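Bonds to make and break, by atom label, read straight off this drawing: `CC(C)C[C:2]#[N+:1][CH-:4]/[CH:8]=[N:5]/C>>CC(C)C[c:2]1[n:5](C)[cH:8][cH:4][n:1]1`. The step drawn here, read from left to right, is a ring closure of a C-imidoyl nitrile ylide to an imidazole. One bond forms, C2-N5, and none breaks outright; three other bonds change their drawn order. Start with the open chain, which runs from C2 through N1, C4 and C8 to N5. C2 carries the isobutyl group and is triple-bonded to N1, and N1 has the formal plus charge. N1 is singly bonded to C4, a CH carbon with the formal minus charge, so the two charges sit on neighbouring atoms and the molecule is neutral overall. C4 is singly bonded to C8, another CH carbon. C8 is double-bonded to N5, and N5 carries the methyl group. C2 and N5 are the two ends of the chain, so joining them closes a ring. In the product, C2-N5 closes a five-membered ring of C2, N5, C8, C4 and N1, and no formal charges are left. Taking one Kekulé drawing of the imidazole, C2-N1 drops to a double bond. C4-C8 rises to a double bond. C8-N5 drops to a single bond. C2 now bears the isobutyl group and two ring nitrogens, and N5 now has three carbon neighbours: the methyl carbon, C8 and C2. In this class one molecule passes through the saddle point; its barriers here are measured from the reactant at its lowest located minimum, at B3LYP-D3(BJ)/def2-SVP, on that level's own geometries and harmonic frequencies, the gas ideal at 1 atm, 298.15 K. To the electronic barrier are added the changes in zero-point energy and thermal enthalpy and the entropy term, which is minus the temperature times the change in entropy. This step's barrier goes from 3.8 kcal/mol in electronic energy to 3.7 kcal/mol in free energy: by -0.1 kcal/mol. Four in five corrections among 77 counted steps of this class fall between +0.1 kcal/mol and +1.2 kcal/mol; the median is +0.6 kcal/mol; the step told here lies under that range. Add 0.6 kcal/mol to a further step's electronic barrier to estimate its barrier in free energy; of the class's counted steps at least four in five lay within the margin, 0.6 kcal/mol. Tried on this step: 3.8 kcal/mol and 0.6 kcal/mol add up to 4.4 kcal/mol; the calculation gives 3.7 kcal/mol: 0.7 kcal/mol off, outside the margin.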